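`[CH:5]#[N+:2][NH-:6].c1ccc([C:7](c2ncco2)=[O:3])cc1`

What bonds change when this nitrile imine meets this carbonyl compound, and how high is the barrier of the step? In the nitrile imine, the three-atom chain runs C5, N2, N6. C5 is a terminal carbon that carries one hydrogen and a triple bond to N2, N2 bears the formal positive charge, and N6 bears the formal negative charge and one hydrogen. Each end of the chain carries hydrogen as its only substituent. In the carbonyl compound, C7 is double-bonded to O3 and carries two rings: a phenyl ring and an oxazole ring, the latter joined through the carbon that lies between its nitrogen and its oxygen. The step as drawn is `[CH:5]#[N+:2][NH-:6].c1ccc([C:7](c2ncco2)=[O:3])cc1>>c1ccc([C@@:7]2(c3ncco3)[NH:6][N:2]=[CH:5][O:3]2)cc1`. As drawn, from left to right, this step is a 1,3-dipolar cycloaddition of a nitrile imine to a carbonyl group. The terminal carbon C5 bonds to the carbonyl oxygen, and the nitrogen end N6 bonds to the carbonyl carbon: C5-O3 forms and N6-C7 forms, so two new bonds join the two molecules. C5-N2 drops from a triple to a double bond, and O3-C7 drops to a single bond. At the saddle point the reacting atoms form a ring of five atoms. The product holds a new five-membered ring with one oxygen and two nitrogens in it. C7 now bears four different groups, the phenyl ring, the oxazole ring, O3 and N6, and is a stereocentre, while C5 and N6 each keep their hydrogen and the product is drawn with formal charges gone from N2 and N6. Both barriers are electronic energies in the gas phase, counted from the separated molecules, on geometries from B3LYP-D3(BJ)/def2-SVP. This step's barrier reads 4.7 kcal/mol at B3LYP-D3(BJ)/def2-SVP and 7.6 kcal/mol at B3LYP-D3(BJ)/def2-TZVP, a move by +2.9 kcal/mol. Over 39 steps of the class, computed alike, that change has a median of +2.9 kcal/mol; its middle eight tenths run from +2.4 kcal/mol to +4.7 kcal/mol: this step lies inside that span. For a next step of this class computed alike: add the class's median to the barrier at B3LYP-D3(BJ)/def2-SVP and allow for 1.8 kcal/mol: in eight of ten or more of these steps the sum lay that near the barrier at B3LYP-D3(BJ)/def2-TZVP. For this step the sum is 7.6 kcal/mol and the barrier at B3LYP-D3(BJ)/def2-TZVP 7.6 kcal/mol: 0.0 kcal/mol apart, within the allowance; taken as it is, the barrier at B3LYP-D3(BJ)/def2-SVP misses that at B3LYP-D3(BJ)/def2-TZVP by 2.9 kcal/mol; this step is one of the 39 steps counted.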